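`O=[C:6]1[CH2:7][C:8](c2ccccc2F)=[C:4](C(F)(F)F)[CH2:3][O:5]1`

Two bonds have to be broken in this step: C7-C6 breaks and C3-O5 breaks. Three others gain in order: C7-C8 rises to a double bond, C4-C3 rises to a double bond and O5-C6 rises to a double bond. The remaining bond that changes is C8-C4, which drops to a single bond. The whole reaction, with its atoms labelled, is `O=[C:6]1[CH2:7][C:8](c2ccccc2F)=[C:4](C(F)(F)F)[CH2:3][O:5]1>>O=[C:6]=[O:5].Fc1ccccc1[C:8](=[CH2:7])[C:4](C(F)(F)F)=[CH2:3]`.

The starting material is `O=C1CC(c2ccccc2F)=C(C(F)(F)F)CO1`, a cyclic ester. Its ring holds six atoms, five carbons and one oxygen, and one ring carbon carries a carbonyl oxygen outside the ring. The labelled form is `O=[C:6]1[CH2:7][C:8](c2ccccc2F)=[C:4](C(F)(F)F)[CH2:3][O:5]1`. Take the ring from the carbonyl carbon C6: it is bonded to the ring oxygen O5 and to the methylene carbon C7. C7 is bonded to C8, one end of the ring's carbon-carbon double bond. C8 carries a phenyl ring with a fluorine atom on the carbon next to the point of attachment. The other end of that double bond is C4, which carries the trifluoromethyl group. C4 is bonded to the second methylene carbon, C3, and C3 is bonded to O5, which brings us back round the ring.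

Two molecules come out of this one. C6 leaves with its carbonyl oxygen and with O5 as carbon dioxide, `O=C=O`. All the other heavy atoms stay in the second product, the diene `C=C(C(=C)C(F)(F)F)c1ccccc1F`, labelled `Fc1ccccc1[C:8](=[CH2:7])[C:4](C(F)(F)F)=[CH2:3]`. Its chain of four carbons runs C7, C8, C4, C3, with a methylene group at each end. The fluorophenyl group stays on C8 and the trifluoromethyl group stays on C4, the two inner carbons of the diene.

For this reaction's class there is a card, counted over 38 reactions that we computed ourselves; as drawn, each is a retro-hetero-Diels-Alder loss of carbon dioxide from a 3,6-dihydro-2-pyranone to a diene, and each has a path that joins its two ends; all of them start from a 3,6-dihydro-2-pyranone with groups at positions 4 and 5, and have an aryl or hetaryl group as their varied group; of this reaction the same holds, and the card was counted without it. The level is ωB97M-V/def2-TZVP//B3LYP-D3(BJ)/def2-SVP in the gas phase, the energies are electronic, and a barrier counts from the minimum at the reactant end of the path. On the card the middle eight tenths of the barriers run from 43.0 kcal/mol to 48.5 kcal/mol, around a median of 44.5 kcal/mol: that median is the estimate for this reaction. With each member left out in turn, the median of the others misses its barrier by 1.7 kcal/mol on the mean and comes within two kcal/mol for 71% of them. This reaction's calculated barrier is 45.8 kcal/mol. Against the card's middle eight tenths this barrier lies inside the span. The estimate is 1.3 kcal/mol too low; this miss is about as large as the card's mean error, 1.7 kcal/mol. At the saddle point, for C7-C6 eight of ten of the card's reactions have 1.70 Å to 1.78 Å; their median, the estimate, is 1.75 Å, and the calculation gives 1.77 Å, 0.02 Å from it; for C3-O5 eight of ten of the card's reactions have 2.17 Å to 2.25 Å; their median, the estimate, is 2.22 Å, and the calculation gives 2.17 Å, 0.05 Å from it. By how far its bonds have changed, this is a central transition state.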